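What could the forecaster see, and what stayed hidden? Visible were the two drawn structures, the reactant `[H]/N=C(\C[C:4](C)([NH2:5])[CH3:3])[CH:7]=[O:9]` and the product `[H]/N=C(\C/[C:4](C)=[N:5]/[H])[CH:7]([OH:9])[CH3:3]`, and the list of bonds that change. Hidden was every number of the calculation. From the drawings alone anyone can read the following. The methyl carbon C3 sits on the quaternary carbon C4, which also carries the amino nitrogen N5. The C4-C3 bond breaks and the C3-C7 bond forms at the aldehyde carbon. The N5-H5 bond breaks and the O9-H5 bond forms at the carbonyl oxygen. C4-N5 rises to a double bond, and C7-O9 drops to a single bond. The reacting atoms form a ring of six atoms at the transition state.

How did the forecaster get from there to numbers? The forecaster reasoned that a methyl group is a poor bridge between two carbon centres, since it has no lone pair and no pi system to support a partly bonded state. It expected the carbon side of the ring to be the costly part of the step. The forecaster thought that the aldehyde carbon should help a little as an electrophilic site, and it expected this help to leave the barrier high. The bond from C4 to the methyl carbon should, in the forecaster's view, be clearly stretched at the saddle point. The forecaster judged the hydrogen transfer from nitrogen to oxygen to be the easier motion, and it expected that bond to nitrogen to be lengthened with the hydrogen already near oxygen. The forecaster assumed that breaking and forming would be roughly balanced, so it expected a central transition state.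

What has to be known first is whether the located saddle point is a proper one and what moves in it. The optimised structure has a single imaginary frequency of 458i cm-1. As for the motion in that mode, of the stretching of the four forming and breaking bonds in the imaginary mode, C4-C3 makes up 29%, and of the stretching of the four forming and breaking bonds in the imaginary mode, N5-H5 makes up 3%.

Where does the departing methyl carbon stand? The starting geometry shows C4-C3 at 1.54 Å at the reactant end of the path. The saddle point shows C4-C3 at 2.47 Å at the transition state, with C3-C7 at 2.21 Å. On the breaking carbon-carbon bond, the forecast of 2.10 Å for C4-C3 was 0.37 Å too short.

And where is the hydrogen? It starts with N5-H5 at 1.02 Å at the reactant end of the path. In the saddle-point geometry one finds N5-H5 at 1.06 Å at the transition state and O9-H5 at 1.62 Å. The forecast of 1.30 Å for N5-H5 was 0.24 Å too long.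

Lengths alone do not say how far a bond has changed, and a second yardstick is needed. Here bond orders are Wiberg bond orders in the IAO basis and charges are IAO charges, at B3LYP-D3(BJ)/def2-SVP. For the two breaking bonds, the bond order of C4-C3 at the transition state, 0.29, is smaller than that of N5-H5, 0.75. For the two forming bonds, the bond order of O9-H5 at the transition state, 0.14, is smaller than that of C3-C7, 0.36. Counted as progress, C4-C3 has covered 71% of the way to its product bond order at the transition state, while N5-H5 has covered 18% of the way to its product bond order. The bond from nitrogen to C4 stands at a C4-N5 bond order of 1.46, and the carbonyl group shows a C7-O9 bond order of 1.54. What happens to the charge on the migrating carbon? The calculation has C3 with a charge of -0.40 e at the reactant end of the path and C3 with a charge of -0.56 e at the transition state. How do the changes follow each other between the two minima? The path runs in one stage, and along the path C4-C3 changes before N5-H5. For the hydrogen, along the path N5-H5 and O9-H5 change together.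

Where on the way from reactant to product does all this put the saddle point? On average the four forming and breaking bonds stand at 35% of their change in bond order at the transition state. Concerning its position, the blind forecast that the transition state would be central does not hold: the saddle point is early.

What remains is the height, and an energy needs its convention stated: energies are given in electronic energy at ωB97M-V/def2-TZVP//B3LYP-D3(BJ)/def2-SVP in the gas phase, unless something else is named, and a barrier is counted from the minimum at the reactant end of the path. Between the two ends the calculation finds a -1.5 kcal/mol reaction energy in electronic energy between the minima at the two ends of the path at ωB97M-V/def2-TZVP//B3LYP-D3(BJ)/def2-SVP in the gas phase. How much does the method matter for the climb? At the level of the geometry there is a barrier of 58.5 kcal/mol in electronic energy above the minimum at the reactant end of the path at B3LYP-D3(BJ)/def2-SVP in the gas phase. A second functional yields a barrier of 65.4 kcal/mol in electronic energy above the minimum at the reactant end of the path at M06-2X/def2-TZVP//B3LYP-D3(BJ)/def2-SVP in the gas phase. The reference value is a barrier of 65.6 kcal/mol in electronic energy above the minimum at the reactant end of the path at ωB97M-V/def2-TZVP//B3LYP-D3(BJ)/def2-SVP in the gas phase. Against that value, the blind forecast of 52.0 kcal/mol for the barrier in electronic energy above the minimum at the reactant end of the path at ωB97M-V/def2-TZVP//B3LYP-D3(BJ)/def2-SVP in the gas phase was 13.6 kcal/mol too low.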